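`C[C:2]1(C)[CH:9]=[CH:5][C:4](c2ccccc2Cl)=[CH:3][S:6]1`

Start with the groups you can read straight off the drawing: C2 carries two methyl groups, and C4, next to C3, carries a phenyl ring with a chlorine ortho to its link to the chain of ring atoms. Here is the reaction as drawn, with its labels: `C[C:2]1(C)[CH:9]=[CH:5][C:4](c2ccccc2Cl)=[CH:3][S:6]1>>C[C:2](C)=[CH:9]/[CH:5]=[C:4](/c1ccccc1Cl)[CH:3]=[S:6]`.

The step drawn here, read from left to right, is a six-electron ring opening of a 2H-thiopyran, in which the bond from sulfur to the saturated ring carbon breaks, to an open-chain thiocarbonyl compound with a cis middle double bond.

What is the molecule on the left? It is `C[C:2]1(C)[CH:9]=[CH:5][C:4](c2ccccc2Cl)=[CH:3][S:6]1`, a ring of six atoms, five carbons and one sulfur, with one double bond between C9 and C5 and another between C4 and C3. And on the right? It is `C[C:2](C)=[CH:9]/[CH:5]=[C:4](\[CH:3]=[S:6])c1ccccc1Cl`, an open chain built from the same atoms, with C2 at one end and S6 at the other.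

Which bond is gone? S6-C2 breaks, and you will find no new connection between atoms that were apart on the left. Which bonds are new as double bonds? C2-C9 rises to a double bond, C5-C4 rises to a double bond, and S6-C3 rises to a double bond. C9-C5 drops to a single bond, and C4-C3 drops to a single bond. What sits at the new sulfur end? S6 is now a terminal atom, double-bonded to C3, and C3 carries one hydrogen.

The geometries, the harmonic frequencies and the energies all come from one level, B3LYP-D3(BJ)/def2-SVP in the gas phase; in this class one molecule becomes another; both reaction energies are differences between the reactant and the product, each at its lowest located minimum, product side less reactant side; each species counts as an ideal gas at 1 atm, 298.15 K.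

A correction of -3.5 kcal/mol leads from this step's reaction energy of 13.5 kcal/mol in electronic energy to 10.0 kcal/mol in free energy.

The correction splits into -0.2 kcal/mol from zero-point energy and thermal enthalpy and -3.3 kcal/mol from the entropy term.

Class aside, over 14,077 computed steps in which one molecule becomes another, none larger than 26 non-hydrogen atoms, the middle one of the corrections is 0.0 kcal/mol; four in five stay between -1.7 kcal/mol and +2.8 kcal/mol; so a step of no known class is estimated by its electronic reaction energy unchanged, with 2.8 kcal/mol as the margin.

The 290 steps counted for this class have their median correction at -2.8 kcal/mol, and four in five of the corrections lie between -3.5 kcal/mol and -2.0 kcal/mol; the step told here stands at the lower end of that range.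

The reaction energy in free energy of a further step of this class is estimated by its electronic reaction energy less 2.8 kcal/mol, the margin being 0.8 kcal/mol (how far that range reaches from its median); both margins are on the correction between the two kinds of energy, neither on the level's own error.

Here the rule by the count of molecules leaves 13.5 kcal/mol as it stands, and the calculation gives 10.0 kcal/mol: a gap of 3.5 kcal/mol, outside that rule's margin of 2.8 kcal/mol.

The class's rule yields 13.5 kcal/mol less 2.8 kcal/mol, that is 10.7 kcal/mol, and leaves 0.7 kcal/mol to the computed 10.0 kcal/mol: inside the class's margin of 0.8 kcal/mol; on this step the class's rule is the closer of the two.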